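The groups on the reacting atoms can be read off the reaction as drawn: `C[C-:1](O)/[NH+:7]=[CH:5]\[C:8](C)(N)[CH3:3]>>C[C:1](O)([NH:7]/[CH:5]=[C:8](/C)N)[CH3:3]`.

What changes in this step is this: a carbon-carbon bond forms, a carbon-carbon bond breaks, a carbon-carbon single bond becomes a double bond and a carbon-nitrogen double bond becomes a single bond; the class of this step holds steps that start from one molecule, taken from a public data set and computed anew, that share one pattern of such changes with it. The sorting looks at the changing bonds and at which of them share an atom, at nothing beyond in the molecule; the members hold up to 9 non-hydrogen atoms.

What is the reactant? It is one open-chain molecule with two formal charges of opposite sign. C1 carries the negative charge, a methyl group and a hydroxyl group, and it is bonded to N7. N7 carries one hydrogen and the positive charge, and it has a double bond to C5. C5 carries one hydrogen and is bonded to C8. C8 has four neighbours: C5, the methyl group C3, a second methyl group and an amino group.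

Which bonds change? The methyl group C3 changes its carbon: C3-C8 breaks, and C1-C3 forms in the same step. C8-C5 rises to a double bond.

What is new in the product? It carries no formal charge. C1 now bears two methyl groups, the hydroxyl group and N7. N7 bears one hydrogen and has single bonds to C1 and C5. C8 bears a methyl group and the amino group, and the new double bond joins it to C5.

Measured from the minimum at the reactant end of the path, the two barriers share one level, B3LYP-D3(BJ)/def2-SVP in the gas phase, which also gave geometries and harmonic frequencies; in this class one molecule passes through the saddle point. The zero-point energy is the vibrational energy left at absolute zero; the saddle point's share less the starting point's is added to the electronic barrier. This step has an electronic barrier of 49.0 kcal/mol; with zero-point energy it stands at 46.5 kcal/mol: a correction of -2.5 kcal/mol. Four in five of 35 counted steps of the class show a correction from -2.3 kcal/mol to -0.6 kcal/mol, median -2.0 kcal/mol; this step's correction lies under that range. Taking 2.0 kcal/mol off the electronic barrier of each of these steps gave the one with zero-point energy to within 1.4 kcal/mol in at least four cases in five: the margin to keep. Here: 47.0 kcal/mol with the median correction, 46.5 kcal/mol by the calculation: 0.5 kcal/mol apart, inside the margin; the margin is the longer of that range's two sides from the median, so a step beyond the end nearer the median can still lie inside it.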